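Start with the drawing, `COCN1[CH2:3][CH:4]=[CH:1][CH2:9]1>>COCn1[cH:3][cH:4][cH:1][cH:9]1.[H][H]`: the ring nitrogen carries a methoxymethyl group and is bonded to both C3 and C9. You can see that C3 holds H3 and C9 holds H9, and that the ring's double bond joins C4 and C1, the neighbours of those two carbons. The step drawn here, read from left to right, is a loss of dihydrogen from a five-membered ring (a 1,4-elimination across the ring).

What has to change? H3-C3 breaks, C9-H9 breaks and H3-H9 forms. In the ring, C3-C4 rises to a double bond, C1-C9 rises to a double bond, and C4-C1 drops to a single bond. So how high is the saddle point of this step, and how many numbers can you honestly quote for that one saddle point?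

We need a convention before any energy: barriers are counted from the reactant at its lowest located minimum; unless something else is named they are given in electronic energy, in the gas phase, at ωB97M-V/def2-TZVP//B3LYP-D3(BJ)/def2-SVP. On that footing, the calculation arrives at a 49.8 kcal/mol barrier in electronic energy above the reactant at its lowest located minimum at ωB97M-V/def2-TZVP//B3LYP-D3(BJ)/def2-SVP in the gas phase.

Now walk through the kinds of energy. Take in the zero-point energy and you have a 45.3 kcal/mol barrier in electronic energy with zero-point energy above the reactant at its lowest located minimum at ωB97M-V/def2-TZVP//B3LYP-D3(BJ)/def2-SVP in the gas phase. And seen from the level of the geometry? Going from electronic energy to electronic energy with zero-point energy at B3LYP-D3(BJ)/def2-SVP in the gas phase lowers the barrier, counted from the reactant at its lowest located minimum, by 4.5 kcal/mol.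

The enthalpy of activation is the difference in heat content at constant pressure between the saddle point and the reactant, with vibrational and thermal terms included. For this step you get a 44.8 kcal/mol barrier in enthalpy above the reactant at its lowest located minimum at ωB97M-V/def2-TZVP//B3LYP-D3(BJ)/def2-SVP in the gas phase. Take the same view again: going from electronic energy to enthalpy at B3LYP-D3(BJ)/def2-SVP in the gas phase lowers the barrier, counted from the reactant at its lowest located minimum, by 5.0 kcal/mol.

What about free energy? The calculation places a 45.9 kcal/mol barrier in free energy (harmonic, 1 atm) above the reactant at its lowest located minimum at ωB97M-V/def2-TZVP//B3LYP-D3(BJ)/def2-SVP in the gas phase. From the level of the geometry, going from electronic energy to free energy (harmonic, 1 atm) at B3LYP-D3(BJ)/def2-SVP in the gas phase lowers the barrier, counted from the reactant at its lowest located minimum, by 3.9 kcal/mol. Change the treatment of the low modes and you read a 45.7 kcal/mol barrier in free energy (low modes after Grimme, 1 atm) above the reactant at its lowest located minimum at ωB97M-V/def2-TZVP//B3LYP-D3(BJ)/def2-SVP in the gas phase. Now change the standard state, and the figure is a 45.7 kcal/mol barrier in free energy (low modes after Grimme, 1 M) above the reactant at its lowest located minimum at ωB97M-V/def2-TZVP//B3LYP-D3(BJ)/def2-SVP in the gas phase. Return to the harmonic modes, and you find a 45.9 kcal/mol barrier in free energy (harmonic, 1 M) above the reactant at its lowest located minimum at ωB97M-V/def2-TZVP//B3LYP-D3(BJ)/def2-SVP in the gas phase.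

Next, keep the geometries and change the method. What does each one give? The barrier in electronic energy above the reactant at its lowest located minimum in the gas phase, always with the saddle point and the minima on both sides as optimised at B3LYP-D3(BJ)/def2-SVP, comes to 47.8 kcal/mol at B3LYP-D3(BJ)/def2-SVP, 48.5 kcal/mol at B3LYP-D3(BJ)/def2-TZVP, 50.5 kcal/mol at M06-2X/def2-TZVP and 49.8 kcal/mol at ωB97M-V/def2-TZVP. Set the first alternative against the geometry's own level: going from B3LYP-D3(BJ)/def2-SVP to B3LYP-D3(BJ)/def2-TZVP//B3LYP-D3(BJ)/def2-SVP, in electronic energy in the gas phase, moves the barrier, counted from the reactant at its lowest located minimum, by 0.7 kcal/mol, which counts as about the same. Then take the second: going from B3LYP-D3(BJ)/def2-SVP to M06-2X/def2-TZVP//B3LYP-D3(BJ)/def2-SVP, in electronic energy in the gas phase, raises the barrier, counted from the reactant at its lowest located minimum, by 2.7 kcal/mol.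

Last comes the surrounding medium. Begin with one continuum: going from the gas phase to a conductor-like polarizable continuum model of acetonitrile at B3LYP-D3(BJ)/def2-SVP, in electronic energy, moves the barrier, counted from the reactant at its lowest located minimum, by 0.8 kcal/mol, which counts as about the same. Swap the model, and going from the gas phase to the SMD (solvation model based on density) continuum model of acetonitrile at B3LYP-D3(BJ)/def2-SVP, in electronic energy, moves the barrier, counted from the reactant at its lowest located minimum, by 0.9 kcal/mol, which counts as about the same. Swap the solvent, and going from the gas phase to the SMD (solvation model based on density) continuum model of toluene at B3LYP-D3(BJ)/def2-SVP, in electronic energy, moves the barrier, counted from the reactant at its lowest located minimum, by 0.4 kcal/mol, which counts as about the same. Swap the model once again, and going from the gas phase to a conductor-like polarizable continuum model of toluene at B3LYP-D3(BJ)/def2-SVP, in electronic energy, moves the barrier, counted from the reactant at its lowest located minimum, by 0.4 kcal/mol, which counts as about the same.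

Where does the step lead? The path shows a reaction energy in electronic energy between the minima at the two ends of the path at B3LYP-D3(BJ)/def2-SVP in the gas phase that comes to 3.0 kcal/mol. The step has a reaction energy in electronic energy between the minima at the two ends of the path at ωB97M-V/def2-TZVP//B3LYP-D3(BJ)/def2-SVP in the gas phase that comes to 4.2 kcal/mol.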